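`[CH:9]#[N+:2][CH2-:8].CC(C)C[CH:1]=[C:3](C)C>>CC(C)C[C@H:1]1[CH:9]=[N:2][CH2:8][C:3]1(C)C`

`[CH:9]#[N+:2][CH2-:8].COC(OC)[CH:1]=[C:3](C)C>>COC(OC)[C@@H:1]1[CH:9]=[N:2][CH2:8][C:3]1(C)C`

The two reactions drawn here belong to one class: read from left to right, each is a 1,3-dipolar cycloaddition of a nitrile ylide to an alkene.

One change between the two structures: C1 of the alkene bears an isobutyl group in the isobutyl member and a dimethoxymethyl group in the dimethoxymethyl member. That group sits directly on a reacting atom, as C1 is one of the two alkene carbons that take up a new bond. In the isobutyl member, a methylene links C1 to a carbon with two methyl groups. In the dimethoxymethyl member, C1 is attached to a carbon with one hydrogen and two methoxy groups. Everything else is shared. C1 has one hydrogen, and C3, the other alkene carbon, has two methyl groups. The partner in both is the nitrile ylide: C9, with one hydrogen, is triple-bonded to N2, and N2 is joined to the methylene end C8. Formally, N2 is positive and C8 negative. Two bonds form, C9-C1 and C8-C3, and none is drawn as breaking. C1-C3 drops to a single bond, and the ylide's carbon-nitrogen triple bond is drawn as a double bond in the product. Each product is a five-membered ring of C1, C9, N2, C8 and C3, a cyclic imine, with the changed group still on C1 and both methyl groups on C3.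

Two barriers that lie 1.0 kcal/mol or less apart count as too close to call; the two barriers have the same kind of zero: the separated molecules; the barriers are given in electronic energy, all of them at B3LYP-D3(BJ)/def2-SVP; each structure is the one optimised in the gas phase, with the solvent model added by a single-point calculation.

The isobutyl member's barrier stands at 9.3 kcal/mol and the dimethoxymethyl member's at 7.1 kcal/mol in the gas phase: the dimethoxymethyl member has the lower barrier, by 2.2 kcal/mol.

For the isobutyl member the barrier in a conductor-like polarizable continuum model of acetonitrile is 11.8 kcal/mol, for the dimethoxymethyl member it is 9.2 kcal/mol, a gap of 2.6 kcal/mol with the dimethoxymethyl member as the lower.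

The barriers move by +2.5 kcal/mol for the isobutyl member and by +2.1 kcal/mol for the dimethoxymethyl member between the gas phase and the conductor-like model of acetonitrile: the gap (the dimethoxymethyl member's barrier less the isobutyl member's) goes from -2.2 kcal/mol to -2.6 kcal/mol and so moves by 0.4 kcal/mol.

Among 128 counted pairs that 130 reactions of the class form, barriers move by 2.0 kcal/mol in the median, gaps by 0.5 kcal/mol, each taken without its sign; in eight of ten pairs the gap moves by 1.0 kcal/mol at most; of the 94 pairs whose gap is called in the gas phase, the order in the conductor-like model of acetonitrile is the same in 87, the reverse in none and too close to call in 7; this pair is among those counted.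

Where a further pair of the class comes in, carry the gap over from the gas phase to the conductor-like model of acetonitrile unchanged and allow 1.0 kcal/mol, which covers eight cases of ten; a barrier by itself moves by 2.0 kcal/mol in the median, at least twice as far as a gap (0.5 kcal/mol); the 1.0 kcal/mol comes from the spread of the gaps' moves and says nothing of the error of the continuum model.

Worked on this pair: a move of 0.4 kcal/mol, within the allowance of 1.0 kcal/mol; the pair's order holds: the dimethoxymethyl member has the lower barrier in the gas phase and in the conductor-like model of acetonitrile.

How often such an estimate holds was counted on some computed cases of the class; for further cases it may hold less often.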